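`[BH3-:1][NH3+:5].C[C:7](C)=[N:3]CC#N`

Two methyl groups sit on C7 of the imine `C[C:7](C)=[N:3]CC#N`, and a cyanomethyl group sits on N3, which is joined to C7 by a carbon-nitrogen double bond. In the amine borane `[BH3-:1][NH3+:5]`, B1 bears three hydrogens, H1 among them, and carries a formal negative charge; N5 bears three hydrogens, H5 among them, and carries a formal positive charge. The reaction as drawn is `[BH3-:1][NH3+:5].C[C:7](C)=[N:3]CC#N>>[BH2:1][NH2:5].C[CH:7](C)[NH:3]CC#N`. As drawn, from left to right, this step is a transfer of two hydrogens from an amine borane to an imine. The product side holds two molecules: the amine `C[CH:7](C)[NH:3]CC#N` and `[BH2:1][NH2:5]`, in which B1 and N5 each bear two hydrogens and neither atom carries a formal charge. H1 passes from B1 to C7: B1-H1 breaks and H1-C7 forms. H5 passes from N5 to N3: H5-N5 breaks and H5-N3 forms. C7-N3 drops to a single bond. In the amine, C7 bears one hydrogen and two methyl groups, and N3 bears one hydrogen and the cyanomethyl group. A reaction energy is the difference between the separate, relaxed molecules of the two sides; all energies are electronic energies in the gas phase; only the level of the energy changes: the geometries are those of B3LYP-D3(BJ)/def2-SVP. At B3LYP-D3(BJ)/def2-SVP this step's reaction energy is -28.5 kcal/mol; at B3LYP-D3(BJ)/def2-TZVP it is -27.3 kcal/mol: the reaction energy shifts by +1.2 kcal/mol. Within the class, over 127 counted steps, the same change of level shifts the reaction energy by +1.1 kcal/mol in the median, by +0.5 kcal/mol to +1.8 kcal/mol in eight of ten; among those counted, this step lies inside that span. For a further step of this class, the estimate of the reaction energy at B3LYP-D3(BJ)/def2-TZVP is the value at B3LYP-D3(BJ)/def2-SVP plus 1.1 kcal/mol, give or take 0.7 kcal/mol (how far the span above reaches from its median); that margin is on the change of level alone. Worked on this step, -28.5 kcal/mol plus 1.1 kcal/mol makes -27.4 kcal/mol, where B3LYP-D3(BJ)/def2-TZVP gives -27.3 kcal/mol, 0.1 kcal/mol away, inside the margin.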